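`C[c:2]1[c:1](O)[n:4][nH][c:5]1O`

How far apart do two kinds of calculation put the barrier of this step, and what do I allow for on a next step of its kind?

Start from the drawing, where hydroxyl groups sit on C1 and C5 and a methyl group sits on C2: `C[c:2]1[c:1](O)[n:4][nH][c:5]1O>>C[C:2]1=[C:1](O)[N:4]2N[C:5]21O`.

A carbon-nitrogen bond forms, an aromatic carbon-carbon bond becomes a double bond, an aromatic carbon-carbon bond becomes a single bond, two aromatic carbon-nitrogen bonds become single bonds and an aromatic nitrogen-nitrogen bond becomes a single bond: this pattern the step shares with the other members of its class, steps that start from one molecule, all from two public data sets, all recomputed alike.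

For the class it counts which bonds change and which of them share an atom, nothing else in the molecule; no member has more than 10 non-hydrogen atoms.

The reactant is a pyrazole, a five-membered aromatic ring with two adjacent nitrogens. C2 stands between C1 and C5. C1 is bonded to N4, which carries no hydrogen, and C5 is bonded to the other ring nitrogen, which carries one. N4 and C5 are therefore not neighbours in the ring: that second nitrogen lies between them. The new bond is C5-N4, which forms across the ring. C5-C2 drops to a single bond, C1-N4 drops to a single bond, and C1-C2 rises to a double bond. The product has two fused rings that share C5-N4: a three-membered ring of C5, N4 and the second nitrogen, and a four-membered ring of C5, N4, C1 and C2. C5 now bears four single bonds, to its hydroxyl oxygen, C2, N4 and the second nitrogen, while N4 bears three, to C1, C5 and that same nitrogen.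

On geometries from B3LYP-D3(BJ)/def2-SVP throughout: electronic energies in the gas phase, with barriers from the minimum at the reactant end of the path.

The barrier of this step: 84.2 kcal/mol at M06-2X/def2-TZVP; 82.6 kcal/mol at ωB97M-V/def2-TZVP; the move, -1.6 kcal/mol.

Its class, 55 steps computed alike, has a median of -2.1 kcal/mol for that change, with eight of ten from -2.4 kcal/mol to -1.7 kcal/mol: this step lies over the upper end of that span.

The barrier at ωB97M-V/def2-TZVP of a next step computed alike is estimated by its barrier at M06-2X/def2-TZVP with the class's median added, give or take 0.4 kcal/mol: eight of ten or more of the counted steps lay inside.

Left as it stands, this step's 84.2 kcal/mol at M06-2X/def2-TZVP lies 1.6 kcal/mol from its barrier at ωB97M-V/def2-TZVP; the class's median added gives a sum of 82.1 kcal/mol, 0.5 kcal/mol away: outside the allowance.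

This step belongs to the 55 steps counted.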